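`C=C[C:3]#[N+:7][O-:2].O=C1C=CC(=O)[CH:4]=[C:9]1Cl>>C=C[C:3]1=[N:7][O:2][C@:9]2(Cl)C(=O)C=CC(=O)[C@H:4]12`

`C=C[C:3]#[N+:7][O-:2].CC(=O)[C:9]1=[CH:4]C(=O)C=CC1=O>>C=C[C:3]1=[N:7][O:2][C@:9]2(C(C)=O)C(=O)C=CC(=O)[C@H:4]12`

One class holds both reactions shown: taken from left to right as drawn, either one is a 1,3-dipolar cycloaddition of a nitrile oxide to an alkene.

The single change between the two structures is the group on C9: a chlorine atom in the chloro member, an acetyl group bonded through its carbonyl carbon in the acetyl member. The left-hand side of each reaction holds two molecules. One is the nitrile oxide, in which C3 carries a vinyl group and is triple-bonded to N7; N7 bears a positive formal charge and is singly bonded to O2, which bears a negative one. The other is a six-membered carbon ring with two ring carbonyl groups and the double bond C4-C9, with a hydrogen atom on C4. The right-hand side of each reaction holds one fused bicyclic molecule. Two bonds are new, C3-C4 and O2-C9, and they close a ring of five atoms, C3, N7, O2, C9 and C4, which shares the bond C4-C9 with the six-membered ring. C4-C9 drops to a single bond. C3-N7 is a double bond on the right-hand side, and the formal charges on N7 and O2 are gone. The varied group sits directly on C9, an atom whose bonds change: on the left-hand side C9 is a ring carbon of the double bond, and on the right-hand side it is bonded to O2, C4, a ring carbonyl carbon and the varied group.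

The reaction energies compared are electronic ones, for the gas phase; structures are not part of the comparison: reactants and products are those optimised at B3LYP-D3(BJ)/def2-SVP for both levels; two reaction energies within 1.0 kcal/mol of each other are too close to call; otherwise the more negative one is named as the lower; both reaction energies are defined alike: the difference between the separate, relaxed molecules of the two sides, with the left-hand side subtracted.

The chloro member has a reaction energy of -36.5 kcal/mol at B3LYP-D3(BJ)/def2-SVP, the acetyl member one of -38.2 kcal/mol: the acetyl member is lower in reaction energy by 1.7 kcal/mol.

The reaction energies at B3LYP-D3(BJ)/def2-TZVP are -31.4 kcal/mol (the chloro member) and -33.2 kcal/mol (the acetyl member); the acetyl member's reaction energy is the lower of the two, by 1.8 kcal/mol.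

The difference, the acetyl member's reaction energy less the chloro member's, is itself a reaction energy: that of a formal exchange, the acetyl member's reaction run forwards and the chloro member's run backwards.

The shifts from B3LYP-D3(BJ)/def2-SVP to B3LYP-D3(BJ)/def2-TZVP are +5.1 kcal/mol (the chloro member) and +5.0 kcal/mol (the acetyl member); the difference was -1.7 kcal/mol and becomes -1.8 kcal/mol: a change of 0.1 kcal/mol.

For this class the count runs over 935 pairs, which draw on 1,017 reactions: 0.5 kcal/mol is the median size of a difference's change, 4.4 kcal/mol that of a reaction energy's shift; in eight pairs out of ten the change is 0.9 kcal/mol or less; ranking is possible at B3LYP-D3(BJ)/def2-SVP for 676 pairs: at B3LYP-D3(BJ)/def2-TZVP the ranking comes out the same in 591, opposite in none, too close to call in 85; the pairs counted for the class include this pair.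

Given a further pair from this class, carry the difference at B3LYP-D3(BJ)/def2-SVP over unchanged; eight times out of ten the difference at B3LYP-D3(BJ)/def2-TZVP lies within 0.9 kcal/mol of that; of the 676 ranked pairs the ranking survives in 591; single reaction energies are shifted at least twice as much, 4.4 kcal/mol against 0.5 kcal/mol in the median; the accuracy of either level is not what these counts test.

For this pair the rule is off by 0.1 kcal/mol, a miss within the 0.9 kcal/mol that covers eight pairs in ten; at B3LYP-D3(BJ)/def2-SVP as at B3LYP-D3(BJ)/def2-TZVP, the lower reaction energy belongs to the acetyl member.

How often such an estimate holds was counted on some computed cases of the class; for further cases it may hold less often.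

With the geometries unchanged, a better level, ωB97M-V/def2-TZVP, gives reaction energies of -44.0 kcal/mol for the chloro member and -45.7 kcal/mol for the acetyl member.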